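Let us begin with what the forecaster could see, and what not. It had the two drawn molecules, the product, the list of bonds that change, the shape words exo and s-cis, and the question asked. It had no number from any calculation. On our board, partner A is `[CH2:2]=[CH:6][C:3](=[CH2:1])C`, which bears C1, C2, C3 and C6, and partner B is `[CH2:9]=[CH:8]C(=O)NC`, which bears C8 and C9. The drawing tells us what must happen: C2-C8 forms and C1-C9 forms, and the product `CNC(=O)[C@H:8]1[CH2:2][CH:6]=[C:3](C)[CH2:1][CH2:9]1` holds a ring of six carbons. The methyl group stands on C3, next to C1, and the amide carbonyl is joined to C8.

From that alone the forecaster reasoned as follows. It thought that the amide group pulls electron density out of the double bond of the amide-bearing molecule and that the effect should be felt mainly at C9. The forecaster argued that the methyl group pushes density toward C1. The contact between C1 and C9 was therefore expected to be the strongest one, and C2-C8 was expected to stay the more stretched of the pair. On the barrier, the forecaster judged the amide to be a weaker activator than an ester or an aldehyde, so it expected a moderate height. The forecaster also pictured both new bonds as still stretched beyond a single bond at the saddle point, and it assumed that the two molecules would be only slightly distorted there. It concluded that the greater share of the reorganisation would come after the saddle point.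

Now we walk through the computed path. As a start, the path has a single stage, and the reacting atoms form a ring of six at the saddle point. We take the two new bonds one at a time. The optimised saddle point has a C2-C8 distance of 2.44 Å at the transition state. For this bond, the forecast of 2.35 Å for C2-C8 is 0.09 Å shorter than the calculated value and counts as a hit. At the other end of the ring we find a C1-C9 distance of 2.10 Å. The forecast of 2.15 Å for C1-C9 is 0.05 Å longer than the calculated value and counts as a hit.

Lengths are one yardstick, bond orders another, and we need a convention on the board: by bond order is meant the Wiberg bond order in the IAO basis, by charge the IAO charge, at B3LYP-D3(BJ)/def2-SVP. In that currency, C2-C8 has covered 28% of the way to its product bond order at the transition state, and C1-C9 has covered 43% of the way to its product bond order. Over the pair, on average the two forming bonds stand at 35% of their change in bond order. On where the saddle point lies along the path: the blind forecast that the transition state would be early holds: the transition state is early.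

What remains is the height of the climb. We write down the convention for energies once: unless something else is named, an energy here is an electronic energy at ωB97M-V/def2-TZVP on geometries from B3LYP-D3(BJ)/def2-SVP in the gas phase, and a barrier is counted from the separated molecules. The calculation gives a barrier of 18.3 kcal/mol in electronic energy above the separated molecules at ωB97M-V/def2-TZVP//B3LYP-D3(BJ)/def2-SVP in the gas phase. Against that value, the blind forecast of 20.0 kcal/mol for the barrier in electronic energy above the separated molecules at ωB97M-V/def2-TZVP//B3LYP-D3(BJ)/def2-SVP in the gas phase lies 1.7 kcal/mol over the calculated value and counts as a hit.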